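Bonds to make and break in `C[C:3]1(C)[C:2](=O)[CH:4]=[C:7]1c1ccccn1>>C[C:3](C)=[C:7](c1ccccn1)[CH:4]=[C:2]=O`: C2-C3 breaks, and every new double bond lies between atoms already bonded. As drawn, from left to right, this step is an electrocyclic ring opening of a cyclobutenone to a vinylketene. On the left stands a four-membered all-carbon ring built from C2, C3, C7 and C4. C2 is the ketone carbon, with its oxygen attached by a double bond, and it is bonded to both C3 and C4. C3 carries two methyl groups. C4 carries one hydrogen and is double-bonded to C7. C7 carries a pyridine ring, attached through the ring carbon next to the nitrogen, and is also bonded to C3. The right side is an open chain that runs from C3 through C7 and C4 to C2 and ends at the oxygen. C2-C4 rises to a double bond. C2 is now the central carbon of a ketene unit, with one double bond to C4 and one to oxygen. C7-C3 rises to a double bond, giving an alkene with four carbon substituents. C4-C7 drops to a single bond, and this link joins the alkene to the ketene unit. Both levels are run on one set of geometries, from B3LYP-D3(BJ)/def2-SVP; all energies are electronic energies in the gas phase; each reaction energy is taken between the reactant and the product, each at its lowest located minimum. This step's reaction energy reads 1.8 kcal/mol at M06-2X/def2-TZVP and 4.8 kcal/mol at ωB97M-V/def2-TZVP; the shift is +3.0 kcal/mol. Over 919 counted steps of this class, shifts run from +2.0 kcal/mol to +3.1 kcal/mol in eight cases of ten, with a median of +2.5 kcal/mol; among those counted, this step lies inside that span. On a further step of the class, the reaction energy at ωB97M-V/def2-TZVP is estimated as the one at M06-2X/def2-TZVP plus 2.5 kcal/mol, with a margin of 0.6 kcal/mol, that span's farthest reach from its median; that margin is on the change of level alone. On this step: 1.8 kcal/mol plus 2.5 kcal/mol gives 4.3 kcal/mol, against 4.8 kcal/mol at ωB97M-V/def2-TZVP; the difference, 0.5 kcal/mol, is inside the margin.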